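On the left of `CCC/[C:6](C)=[S+:5]/[O-:1].c1cc([C:7]#[CH:9])co1>>CCC[C@:6]1(C)[S:5][O:1][CH:9]=[C:7]1c1ccoc1`, C6 carries a methyl and a propyl group and a double bond to S5, and S5 bears O1; C7 carries the furan ring, and C9 carries one hydrogen.

The step drawn here, read from left to right, is a 1,3-dipolar cycloaddition of a sulfine (a thiocarbonyl oxide) to an alkyne.

What must change? Two bonds form, C6-C7 and O1-C9, and the ring that closes holds five atoms: C6, S5, O1, C9 and C7. C6-S5 drops to a single bond, and C7-C9 stands as a double bond on the right.

What should the climb depend on? The forecaster reasoned that the two alkyl groups on C6 made the dipole less electrophilic. It reasoned that an alkyne would be a sluggish partner because its pi system was stiff and its linear geometry had to be distorted. The forecaster expected the furan ring to help only modestly.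

What should the step release? The forecaster reasoned that trading two pi bonds for two single bonds would release energy. It argued that the weak sulfur-oxygen and sulfur-carbon single bonds of the ring would hold that release back. It thought the loss of the polarised sulfine's own stabilisation would do the same. One would expect less energy from this step than from a carbon-only cycloaddition.

How high is the saddle point? Energies are given in electronic energy at ωB97M-V/def2-TZVP//B3LYP-D3(BJ)/def2-SVP in the gas phase, unless something else is named, and a barrier is counted from the separated molecules. The calculation arrives at a 24.7 kcal/mol barrier in electronic energy above the separated molecules at ωB97M-V/def2-TZVP//B3LYP-D3(BJ)/def2-SVP in the gas phase. The blind forecast of 22.0 kcal/mol for the barrier in electronic energy above the separated molecules at ωB97M-V/def2-TZVP//B3LYP-D3(BJ)/def2-SVP in the gas phase was 2.7 kcal/mol too low.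

Does that number depend on the kind of energy? Zero-point energy is the first correction, and it leads to a 25.5 kcal/mol barrier in electronic energy with zero-point energy above the separated molecules at ωB97M-V/def2-TZVP//B3LYP-D3(BJ)/def2-SVP in the gas phase. The enthalpy of activation is the difference in enthalpy between the saddle point and the separated molecules: electronic energy plus zero-point and thermal energy plus the pressure-volume term. The next entry is a 25.0 kcal/mol barrier in enthalpy above the separated molecules at ωB97M-V/def2-TZVP//B3LYP-D3(BJ)/def2-SVP in the gas phase. Going from electronic energy to enthalpy at B3LYP-D3(BJ)/def2-SVP in the gas phase moves the barrier, counted from the separated molecules, by 0.3 kcal/mol, which counts as about the same.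

Free energy comes next, and here the saddle point stands at a 39.1 kcal/mol barrier in free energy (harmonic, 1 atm) above the separated molecules at ωB97M-V/def2-TZVP//B3LYP-D3(BJ)/def2-SVP in the gas phase. Going from electronic energy to free energy (harmonic, 1 atm) at B3LYP-D3(BJ)/def2-SVP in the gas phase raises the barrier, counted from the separated molecules, by 14.4 kcal/mol. Treating the low modes differently brings a 39.8 kcal/mol barrier in free energy (low modes after Grimme, 1 atm) above the separated molecules at ωB97M-V/def2-TZVP//B3LYP-D3(BJ)/def2-SVP in the gas phase. Changing the standard state brings a 37.2 kcal/mol barrier in free energy (harmonic, 1 M) above the separated molecules at ωB97M-V/def2-TZVP//B3LYP-D3(BJ)/def2-SVP in the gas phase. Both changes at once bring a 37.9 kcal/mol barrier in free energy (low modes after Grimme, 1 M) above the separated molecules at ωB97M-V/def2-TZVP//B3LYP-D3(BJ)/def2-SVP in the gas phase.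

Where does the step lead? The step has a reaction energy in electronic energy between the separate, relaxed molecules of the two sides at ωB97M-V/def2-TZVP//B3LYP-D3(BJ)/def2-SVP in the gas phase that comes to -46.8 kcal/mol. The blind forecast of -26.0 kcal/mol for the reaction energy in electronic energy between the separate, relaxed molecules of the two sides at ωB97M-V/def2-TZVP//B3LYP-D3(BJ)/def2-SVP in the gas phase was 20.8 kcal/mol too high. The path shows a reaction energy in electronic energy between the minima at the two ends of the path at ωB97M-V/def2-TZVP//B3LYP-D3(BJ)/def2-SVP in the gas phase that comes to -41.4 kcal/mol. It also carries a reaction energy in electronic energy between the minima at the two ends of the path at B3LYP-D3(BJ)/def2-SVP in the gas phase that comes to -50.4 kcal/mol.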